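`F[C:5]F.C[C:6](C(F)(F)F)=[CH2:4]>>C[C@@:6]1(C(F)(F)F)[C:5](F)(F)[CH2:4]1`

`F[C:5]F.COC[C:6](C)=[CH2:4]>>COC[C@@:6]1(C)[C:5](F)(F)[CH2:4]1`

One class holds both reactions shown: taken from left to right as drawn, either one is an addition of a singlet carbene to an alkene (cyclopropanation).

The trifluoromethyl member and the methoxymethyl member begin with the same reagent, the carbene `F[C:5]F`: C5 carrying two fluorine atoms and nothing else. Its partner in each case is an alkene with a methylene end, C4, double-bonded to C6, and C6 carries a methyl group plus one further group. That makes two molecules on the left-hand side of each reaction. The right-hand side is one molecule with a three-membered ring. The ring atoms are C4, C5 and C6. For both members, C5-C4 forms and C5-C6 forms, so two new bonds close the ring. C4-C6 drops to a single bond, and the double bond between those atoms is gone. The one change between the members is the further group on C6. In the trifluoromethyl member it is a carbon with three fluorine atoms, bonded straight to C6. In the methoxymethyl member it is a methylene carbon bonded to C6, then an oxygen, then a methyl group on that oxygen. On each side of either reaction this group is attached directly to C6, an atom whose bonds change: an alkene carbon on the left-hand side, a ring carbon on the right-hand side.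

The level B3LYP-D3(BJ)/def2-SVP and the gas phase are common to the four reaction energies; either member's reaction energy is a difference between the separate, relaxed molecules of the two sides: right-hand side less left-hand side; the four numbers rest on the structures optimised at B3LYP-D3(BJ)/def2-SVP, on which the harmonic frequencies are computed at the same level; lower means further towards the negative; at 1.0 kcal/mol or less apart, two reaction energies are too close to call; in the free energies the temperature is 298.15 K and each molecule is an ideal gas at 1 atm; a product that is one molecule has less free motion than the two reactants had, and only the free energy counts that loss of entropy.

In electronic energy, -54.9 kcal/mol is computed as the reaction energy of the trifluoromethyl member, -55.8 kcal/mol as that of the methoxymethyl member; with a difference of 0.9 kcal/mol no lower member is named.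

The trifluoromethyl member's reaction energy in free energy amounts to -38.2 kcal/mol, the methoxymethyl member's to -39.4 kcal/mol, so that the methoxymethyl member lies 1.2 kcal/mol lower.

Subtracting the trifluoromethyl member's reaction energy from the methoxymethyl member's gives the energy of a formal exchange: the methoxymethyl member's reaction forwards, the trifluoromethyl member's backwards.

The shifts from electronic energy to free energy are +16.7 kcal/mol (the trifluoromethyl member) and +16.4 kcal/mol (the methoxymethyl member); with its sign, the difference is -0.9 kcal/mol before and -1.2 kcal/mol after the change, 0.3 kcal/mol apart.

In this class, where 106 pairs of 78 reactions are counted, the median sizes are 16.6 kcal/mol for the shift of a reaction energy and 0.3 kcal/mol for the change of a difference; in eight pairs out of ten the change stays at 0.6 kcal/mol or less; a lower member is named in electronic energy in 65 pairs; in free energy that member stays lower in 59, gives way in none, and the call is too close in 6; the pairs counted for the class include this pair.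

Given a further pair from this class, the difference in free energy can be put equal to the one in electronic energy, a rule that is off by 0.6 kcal/mol or less eight times out of ten; the lower member stays the lower in 59 of 65 pairs that can be ranked; single reaction energies are shifted at least twice as much, 16.6 kcal/mol against 0.3 kcal/mol in the median; the 0.6 kcal/mol reflects how the differences scatter, not how accurate the harmonic treatment is.

This pair: a change of 0.3 kcal/mol in the difference, within the 0.6 kcal/mol that covers eight pairs in ten; and a ranking is possible in free energy (the methoxymethyl member lower) but not in electronic energy.

How often such an estimate holds was counted on some computed cases of the class; for further cases it may hold less often.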